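Bonds to make and break in this step, with the reaction drawn out: `CC(C)[C@H:5](C)[CH2:8][N+:3](C)(C)[O-:6]>>CC(C)[C:5](C)=[CH2:8].C[N:3](C)[OH:6]`. H5-O6 forms. H5-C5 breaks and C8-N3 breaks. C5-C8 rises to a double bond. That makes one bond formed, two broken and one change of order, all in the same step.

Start with the reactant, `CC(C)[C@H:5](C)[CH2:8][N+:3](C)(C)[O-:6]`. N3 is the nitrogen of an amine oxide: it carries two methyl groups, C8 and O6, with a formal plus on N3 and a formal minus on O6. C8 is a methylene between N3 and C5. C5 is a stereocentre with four different groups: H5, a methyl group, an isopropyl group and C8. Walk along the chain from the oxygen: O6, N3, C8, C5, H5. The hydrogen that has to leave C5 and the oxygen that has to take it belong to the same molecule, and the drawn equation holds no second reagent.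

Electron bookkeeping with curved arrows: a lone pair of O6 goes to H5, the pair of H5-C5 goes into C5-C8, and the pair of C8-N3 stays on N3. That clears both formal charges.

Now the products. The alkene is `CC(C)[C:5](C)=[CH2:8]`: C5 carries the methyl and isopropyl groups, and C8 is a methylene end. C5 is no stereocentre in this structure. The other product is the dimethylhydroxylamine, `C[N:3](C)[OH:6]`: N3 has its two methyl groups and O6, O6 carries the former H5, and neither atom bears a formal charge. One molecule goes in and two come out.

Each number in a solvent rests on single points at the gas-phase geometries, in electronic energy at B3LYP-D3(BJ)/def2-SVP, and is set against the gas phase; the barrier is counted from the minimum at the reactant end of the path; up to 0.5 kcal/mol counts as about the same. The calculation gives this step a barrier of 17.9 kcal/mol in the gas phase. H5 stands on C5 in the reactant and on O6 in the hydroxylamine. In acetonitrile the conductor-like model raises the barrier by 5.7 kcal/mol and SMD raises it by 4.6 kcal/mol. O6 stays bonded to N3 from the reactant to the hydroxylamine. In toluene the conductor-like model raises the barrier by 3.0 kcal/mol and SMD raises it by 1.9 kcal/mol. The methyl and isopropyl groups stay on C5 from the reactant to the alkene. In the conductor-like model the barrier comes out 2.7 kcal/mol higher in acetonitrile than in toluene. The charges are IAO charges. The named atoms as drawn are N3 and O6 of the amine oxide group, the methylene carbon C8, its neighbour C5 and the hydrogen H5 on C5, and at them H5-O6 forms, H5-C5 and C8-N3 break, and C5-C8 rises to a double bond. The named atoms bear 0.16 e less charge, whatever its sign, at the transition state than at the reactant end of the path. In every 100 steps computed alike whose named atoms bear over 0.10 e less charge, signs aside, at the transition state, acetonitrile in the conductor-like model lowers the barrier in 31, raises it in 31 and leaves it about the same in 38: this step belongs to the 31 with the higher barrier; in SMD acetonitrile raises this step's barrier. B3LYP-D3(BJ)/def2-SVP puts this step's gas-phase barrier too low: on the same geometries ωB97M-V/def2-TZVP gives 27.5 kcal/mol.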